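Start at the reactant end, where every bond is still as drawn. One partner is `C/[CH:9]=[NH+:6]/[CH-:2]N`: a chain of three reacting atoms, C9, N6 and C2, with a formal positive charge on N6 and a formal negative charge on C2. C9 carries a methyl group and C2 carries an amino group. The other partner is propane, `C[CH2:7]C`, and the part of it that matters is the middle carbon C7 with its hydrogen H7. The product is `C[CH2:9][NH:6][CH:2](N)[CH:7](C)C`, a neutral open-chain diamine with an isopropyl group on C2.

Comparing the two sides tells what must happen. C7-H7 breaks. C9-H7 forms, so the hydrogen ends up on the carbon that bears the methyl group. C2-C7 forms, so the isopropyl carbon ends up on the carbon that bears the amino group. In the drawing C9-N6 drops to a single bond. The reacting atoms C2, N6, C9, H7 and C7 make up a ring of five at the transition state.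

That leaves several things open. Where do the atoms stand at the start of the stretch in which the bonds change, and what is the energy there? Does the hydrogen leave C7 as it arrives at C9, or are these separate events? Where on the path is the top, and how high is it? And how does the carbon-carbon contact look once the hydrogen sits on its new carbon?

Two conventions are needed for the numbers: bond orders are Wiberg bond orders in the IAO basis and charges are IAO charges. Also, unless something else is named, an energy here is an electronic energy at B3LYP-D3(BJ)/def2-SVP in the gas phase, and a barrier is counted from the complex of the two partners.

Look at the distance from H7 to each of its two carbons, and at the gap between C2 and C7. In the calculation, 1% into the stretch of the path in which the bonds change, the electronic energy at B3LYP-D3(BJ)/def2-SVP in the gas phase stands at 14.8 kcal/mol above the complex of the two partners; C2-C7 is 2.82 Å long (bond order 0.03), C9-H7 is 1.91 Å long (0.06), C7-H7 is 1.10 Å long (0.88).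

The next thing to ask about is the hydrogen itself, which has one bond to give up and one to make. On that count, along the path C9-H7 and C7-H7 change together. The computed markers for the two are these: C7-H7 is half changed at 26% of the stretch of the path in which the bonds change, and C9-H7 is half changed at 26% of that stretch.

Where is the top of the hill? According to the computed path, the transition state lies at 26% of that stretch. For the carbon-carbon bond, C2-C7 is half changed at 41% of that stretch.

Now move on toward the product end and look again at the same three contacts, above all at C2 and C7. There, 74% into the stretch of the path in which the bonds change, the electronic energy at B3LYP-D3(BJ)/def2-SVP in the gas phase stands at 2.7 kcal/mol above the complex of the two partners; C2-C7 is 2.18 Å long (bond order 0.68), C9-H7 is 1.10 Å long (0.91), C7-H7 is 2.18 Å long (0.02).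

What remains is the height of the hill. The path's own saddle point shows a barrier in electronic energy above the complex of the two partners at B3LYP-D3(BJ)/def2-SVP in the gas phase that comes to 29.8 kcal/mol. A single-point energy on the same geometries yields a barrier in electronic energy above the complex of the two partners at ωB97M-V/def2-TZVP//B3LYP-D3(BJ)/def2-SVP in the gas phase that comes to 31.3 kcal/mol.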